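Question: for the rearrangement `N/[CH:8]=[CH:1]\C[C:3](=O)[C:6](=O)O>>N[CH:8]([C:6](=O)O)[CH:1]1C[C:3]1=O`, how high is the barrier, how long are the two new bonds at the saddle point, and where on the path does the saddle point lie?

The forecaster could see the two drawn structures, the list of bonds that change, and the level and medium asked for; it saw none of the calculated values. The reactant `N/[CH:8]=[CH:1]\C[C:3](=O)[C:6](=O)O` carries an amino group on C8, a double bond drawn between C8 and C1, a methylene group next to C1, the ketone carbon C3 and, attached to it, the carboxyl carbon C6. In the product `N[CH:8]([C:6](=O)O)[CH:1]1C[C:3]1=O` the carboxyl group stands on C8, and C1, the methylene carbon and C3 make up a three-membered ring that bears the ketone oxygen. Read off the drawings, C3-C1 forms, C6-C8 forms and C6-C3 breaks, while C8-C1 drops to a single bond. The four reacting atoms C1, C3, C6 and C8 form a ring of four atoms at the transition state.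

The forecaster reasoned that the amino nitrogen would push electron density toward C1 and let that carbon attack the ketone carbon. It reasoned further that the nitrogen would steady positive character on C8 as the carboxyl carbon came near. The forecaster pictured the migrating carboxyl group as passing through a bridged arrangement, bonded in part to both its old and its new partner. A migration of this kind joined to the closure of a small ketone ring was thought to be costly, and the product was expected to lie above the reactant in energy. The forecaster concluded that the barrier should be high. It inferred that the saddle point should look like the product, with the ring bond advanced and the carboxyl carbon close to its destination. The distance from the carboxyl carbon to its new partner was expected to exceed that of the ring bond, since the forecaster thought that the ketone carbon would still keep part of its grip on the migrating carbon.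

Now the calculation, geometry first. The optimised saddle point has a single imaginary frequency of 702i cm-1, and the ring-closing bond appears there as C3-C1 measuring 1.54 Å at the transition state. On this ring bond, the forecast of 1.95 Å for C3-C1 was 0.41 Å too long. The migrating carbon and its destination are found as C6-C8 measuring 2.19 Å. The forecast of 2.15 Å for C6-C8 was 0.04 Å too short, which counts as a hit. The departing bond stands as C6-C3 measuring 1.99 Å, against C6-C3 measuring 1.55 Å at the reactant end of the path.

The next matter is how the bond orders have moved, and for this bond orders are Wiberg bond orders in the IAO basis and charges are IAO charges, at B3LYP-D3(BJ)/def2-SVP. For the ring bond, C3-C1 has covered 82% of the way to its product bond order at the transition state; for the bond to the new partner, C6-C8 has covered 31% of the way to its product bond order. For the bond that is given up, C6-C3 has covered 56% of the way to its product bond order. Over all of them, the three forming and breaking bonds have made 56% of their change in bond order on average. As to the place of the saddle point on the path, the blind forecast that the transition state would be late does not hold: this is a central transition state.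

Energies come last, and for them the level is ωB97M-V/def2-TZVP//B3LYP-D3(BJ)/def2-SVP in the gas phase and the energies are given in electronic energy, unless something else is named; a barrier is counted from the minimum at the reactant end of the path. The calculation finds a reaction energy in electronic energy between the minima at the two ends of the path at ωB97M-V/def2-TZVP//B3LYP-D3(BJ)/def2-SVP in the gas phase that comes to 21.5 kcal/mol. Two other functionals were applied to the same geometries, one giving a barrier of 77.4 kcal/mol in electronic energy above the minimum at the reactant end of the path at B3LYP-D3(BJ)/def2-SVP in the gas phase. The other gives a barrier of 77.8 kcal/mol in electronic energy above the minimum at the reactant end of the path at M06-2X/def2-TZVP//B3LYP-D3(BJ)/def2-SVP in the gas phase. The climb asked for in the question comes out as a barrier of 79.3 kcal/mol in electronic energy above the minimum at the reactant end of the path at ωB97M-V/def2-TZVP//B3LYP-D3(BJ)/def2-SVP in the gas phase. Against that value, the blind forecast of 42.0 kcal/mol for the barrier in electronic energy above the minimum at the reactant end of the path at ωB97M-V/def2-TZVP//B3LYP-D3(BJ)/def2-SVP in the gas phase was 37.3 kcal/mol too low.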